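`C[CH:9](O)[NH:5][C:7](C)(N)[CH3:2]`

C9 carries a hydroxyl group, a methyl group and H9, and it is joined through N5 to C7. C7 in turn carries an amino group and two methyl groups, one of which is the methyl group of C2. The step as drawn is `C[CH:9](O)[NH:5][C:7](C)(N)[CH3:2]>>C/[C:9](O)=[NH+:5]\[C-:7](C)N.[CH4:2]`. Two bonds break and one forms: C7-C2 breaks, C9-H9 breaks and C2-H9 forms. C2 leaves with H9 as methane, `C`. The other product, `C/[C:9](O)=[NH+:5]\[C-:7](C)N`, is drawn with a positive charge on N5 and a negative charge on C7.

The forecaster mistakenly pictured a hydride passing from C9 to a departing methyl carbanion, which would have to take H9 as a proton to give methane. It reasoned that this carbanion would be a poor leaving group and that the carbon-carbon bond to it would be strong. The forecaster concluded that these costs and the separation of charge would fix the height of the barrier. The forecaster expected the product to lie above the reactant, and it reasoned that the transition state should therefore resemble the product and come late. C7-C2 was expected to stretch and weaken ahead of C2-H9, because the methyl group would have to swing toward H9 before the hand-over. The transfer of H9 should then complete the change in the same motion, which would make a single stage.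

What follows is electronic energy at B3LYP-D3(BJ)/def2-SVP in the gas phase wherever nothing else is named, with each barrier counted from the minimum at the reactant end of the path. Bond orders are Wiberg bond orders in the IAO basis. Take C7-C2 and C9-H9 on the calculated path: 3% into the stretch of the path in which the bonds change, the electronic energy at B3LYP-D3(BJ)/def2-SVP in the gas phase stands at 29.9 kcal/mol above the minimum at the reactant end of the path; C2-H9 is 2.17 Å long (bond order 0.01), C7-C2 is 1.92 Å long (0.84), C9-H9 is 1.09 Å long (0.90).

Where does the transition state lie? The transition state comes at 64% of the stretch of the path in which the bonds change. The blind forecast that the transition state would be late does not hold: judged by how far the bond changes have come, the transition state is central.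

The calculation gives the step a 69.5 kcal/mol barrier in electronic energy above the minimum at the reactant end of the path at B3LYP-D3(BJ)/def2-SVP in the gas phase. Beside it stands a 79.1 kcal/mol barrier in electronic energy above the minimum at the reactant end of the path at ωB97M-V/def2-TZVP//B3LYP-D3(BJ)/def2-SVP in the gas phase. On the height of the climb: the blind forecast of 75.0 kcal/mol for the barrier in electronic energy above the minimum at the reactant end of the path at B3LYP-D3(BJ)/def2-SVP in the gas phase came out 5.5 kcal/mol too high.

Do the two bonds to H9 change together or one after the other? Along the path C2-H9 and C9-H9 change together. As for the sequence at C2, the blind forecast that C7-C2 would change before C2-H9 along the path has the numbers leaning its way: they put C7-C2 ahead, though not by enough on every measure for a firm call. The forecast that the path would run in one stage holds: the path has a single stage.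

Now C2-H9 and C7-C2 once more on the calculated path: 100% into the stretch of the path in which the bonds change, the electronic energy at B3LYP-D3(BJ)/def2-SVP in the gas phase stands at 49.4 kcal/mol above the minimum at the reactant end of the path; C2-H9 is 1.11 Å long (bond order 0.89), C7-C2 is 2.92 Å long (0.03), C9-H9 is 2.01 Å long (0.07). The point at 100% of that stretch is not the path's end: its energy stands 8.7 kcal/mol above the minimum at the product end of the path. The calculation assigns the step a reaction energy of 40.7 kcal/mol in electronic energy between the minima at the two ends of the path at B3LYP-D3(BJ)/def2-SVP in the gas phase. This step's reaction energy is better taken from ωB97M-V/def2-TZVP, which on the same geometries gives +48.0 kcal/mol.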